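Which bonds does this step make between its two molecules, and what becomes of the bonds next to them? As drawn, the step reads `[cH:10]1[cH:11][cH:8][n:9][n:7][cH:3]1.CC[C:4](C(=O)OC)=[CH2:2]>>CC[C@@:4]1(C(=O)OC)[C@@H:3]2[CH:10]=[CH:11][C@@H:8]([N:9]=[N:7]2)[CH2:2]1`. The step drawn here, read from left to right, is a Diels-Alder reaction of an azine with an alkene or allene. The azine is pyridazine, `[cH:10]1[cH:11][cH:8][n:9][n:7][cH:3]1`, a six-membered ring with two adjacent nitrogen atoms, N7 and N9. The alkene, `[CH2:2]=[C:4](CC)C(=O)OC`, has a methylene end, C2, and a second end, C4, which carries an ethyl group and a methyl ester group. On the azine the reacting atoms are C3 and C8, each a ring carbon with one hydrogen and a ring nitrogen next to it. The product, `CC[C@:4]1(C(=O)OC)[CH2:2][C@H:8]2[CH:11]=[CH:10][C@@H:3]1[N:7]=[N:9]2`, is one bicyclic molecule. Two bonds form: C8-C2 and C3-C4. No bond breaks as drawn, and C2-C4 drops to a single bond. Within the former azine ring, C8-N9, N7-C3, C11-C8 and C10-C3 each drop to a single bond, while N9-N7 and C10-C11 each rise to a double bond. C3 and C8 are now bridgeheads, linked by three two-atom bridges: C4 and C2, C10 and C11, N7 and N9. The product is drawn with a defined configuration at C3, C4 and C8. The two reaction energies told here are taken between the separate, relaxed molecules of the two sides, as the product side's energy less the reactant side's; a single level serves throughout, B3LYP-D3(BJ)/def2-SVP in the gas phase, for geometries and harmonic frequencies too; in this class two molecules become one. A correction of +3.4 kcal/mol leads from this step's reaction energy of -7.1 kcal/mol in electronic energy to -3.7 kcal/mol with zero-point energy. Zero-point energy is what vibrations hold even at absolute zero; two molecules end as one, so free motion has turned into further vibrations, and the product side holds more zero-point energy. Leaving the class aside and counting all 22,029 computed steps in which two molecules become one, none larger than 28 non-hydrogen atoms, around a median of +4.5 kcal/mol, four in five of the corrections lie from +3.4 kcal/mol to +5.6 kcal/mol; without a class to go by, the estimate is the electronic reaction energy plus 4.5 kcal/mol, give or take 1.1 kcal/mol. That margin comes from the classes counted, most of them cycloadditions, and holds less often outside them. For the 586 steps counted in this class alone the correction has a median of +4.1 kcal/mol and spans +3.6 kcal/mol to +4.6 kcal/mol in four cases of five; this step lies under that range. To estimate the reaction energy with zero-point energy of a further step of this class, add 4.1 kcal/mol to its electronic reaction energy and allow 0.5 kcal/mol, as far as that range reaches from the median; neither margin says how accurate a reaction energy is at this level: each measures the spread of the correction. On this step the coarser rule gives -2.6 kcal/mol against -3.7 kcal/mol computed: 1.1 kcal/mol apart, inside the coarser rule's margin of 1.1 kcal/mol. With the class's median instead, -7.1 kcal/mol plus 4.1 kcal/mol makes -3.0 kcal/mol, 0.7 kcal/mol away from the computed -3.7 kcal/mol, outside the class's margin of 0.5 kcal/mol; here the class's rule comes nearer.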